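Which bonds have to be made, and which have to change, in `Cl[C:3]#[N+:1][O-:4].COC(=O)[C:9]#[C:5]C(F)(F)F>>COC(=O)[c:9]1[c:3](Cl)[n:1][o:4][c:5]1C(F)(F)F`?

As drawn, from left to right, this step is a 1,3-dipolar cycloaddition of a nitrile oxide to an alkyne.

Two bonds form, C3-C9 and O4-C5. The nitrile oxide `[O-:4][N+:1]#[C:3]Cl` is a chain of three heavy atoms: C3 carries the chlorine and is triply bonded to N1, N1 has a formal positive charge, and O4, singly bonded to N1, has a formal negative charge. The alkyne `COC(=O)[C:9]#[C:5]C(F)(F)F` has its triple bond between C9 and C5, and its two ends differ: C9 carries the methyl ester group and C5 carries the trifluoromethyl group. The new bonds join the ends of the chain to these two carbons, C3 to the ester-bearing C9 and O4 to the trifluoromethyl-bearing C5. The product `COC(=O)[c:9]1[c:3](Cl)[n:1][o:4][c:5]1C(F)(F)F` is a ring of five atoms, in the order C3, N1, O4, C5, C9, with no formal charges. As drawn there, C3-N1 is a double bond in place of a triple bond, and C9-C5 is a double bond in place of a triple bond.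

All barriers rest on electronic energies from B3LYP-D3(BJ)/def2-SVP; nothing was optimised in a solvent model: the gas-phase geometries are kept, and the energy in such a model is computed on them as they are; barriers are heights above the separated molecules. For this step the calculation gives a barrier of 3.1 kcal/mol in the gas phase and of 4.2 kcal/mol in a conductor-like polarizable continuum model of acetonitrile; the shift with the change of medium is +1.1 kcal/mol. Among the steps counted for the class, 285 in all, a median shift of +2.0 kcal/mol is found, and a span of +1.1 kcal/mol to +2.9 kcal/mol for eight of ten; this step is one of the counted; it lies at the lower edge of that span. Should a further step of the class come up, the class's rule gives that step's barrier in the conductor-like model of acetonitrile as the one in the gas phase plus 2.0 kcal/mol, the margin being 0.9 kcal/mol, the span's greatest distance from the median; the margin speaks of the shift alone and leaves open whether the continuum model is right. Carried out on this step, the rule gives 3.1 kcal/mol plus 2.0 kcal/mol, that is 5.1 kcal/mol, and the calculation in the conductor-like model of acetonitrile has 4.2 kcal/mol; the gap, 0.9 kcal/mol, lies inside the margin; with nothing added the gap would be 1.1 kcal/mol.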